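`O=C1CC[N+:1](=[CH2:7])[N-:4]1.FC(F)(F)c1ccc([C:6]#[CH:8])cc1`

A ring carbonyl stands next to N4 and a phenyl ring with a para trifluoromethyl group stands on C6 in the reaction as drawn: `O=C1CC[N+:1](=[CH2:7])[N-:4]1.FC(F)(F)c1ccc([C:6]#[CH:8])cc1>>O=C1CC[N:1]2[CH2:7][C:6](c3ccc(C(F)(F)F)cc3)=[CH:8][N:4]12`. The step drawn here, read from left to right, is a 1,3-dipolar cycloaddition of an azomethine imine to an alkyne.

The molecule on the left of the drawing is a five-membered ring of three carbons and two nitrogens, and the two nitrogens are bonded to each other. N1 carries the positive charge and a double bond to C7, a methylene end with two hydrogens. N4 carries the negative charge. The other molecule is a terminal alkyne, with one hydrogen on C8.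

The right side holds a single neutral molecule, and nothing is split off: every atom of the two partners is found in it. Its skeleton is two five-membered rings that share the nitrogen-nitrogen bond. Two bonds are new on this side, C7-C6 and N4-C8. C7-C6 joins the methylene carbon to the alkyne carbon that holds the aryl group, and N4-C8 joins the negatively charged nitrogen to the alkyne carbon that holds the hydrogen. No bond between two atoms is gone outright. C7-N1 drops to a single bond, and C6-C8, triple on the left, is a double bond on the right. The new ring consists of both nitrogens, the methylene carbon and both alkyne carbons, and the aryl group stands on its double bond. Neither nitrogen has a formal charge in the product.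

The class is one in which two molecules become one; a single level serves throughout, B3LYP-D3(BJ)/def2-SVP in the gas phase, for geometries and harmonic frequencies too; the two reaction energies told here are taken between the separate, relaxed molecules of the two sides, as the product side's energy less the reactant side's; free energies are for ideal gases at 298.15 K, each species at 1 atm. In electronic energy the reaction energy is -62.8 kcal/mol, in free energy -44.5 kcal/mol: this step's correction comes to +18.3 kcal/mol. Two molecules end as one, so free motion has turned into vibration: the entropy term alone comes to +14.8 kcal/mol; zero-point energy and thermal enthalpy make up the other +3.5 kcal/mol of the correction. Leaving the class aside and counting all 22,021 computed steps in which two molecules become one, none larger than 28 non-hydrogen atoms, around a median of +18.1 kcal/mol, four in five of the corrections lie from +16.1 kcal/mol to +19.7 kcal/mol; a step of an unknown class can go by this: add 18.1 kcal/mol to its electronic reaction energy, give or take 2.0 kcal/mol. That count is mostly of cycloadditions, though, and a whole class of any kind can lie outside its margin, often at about 15 kcal/mol. For the 137 steps counted in this class alone the correction has a median of +18.1 kcal/mol and spans +16.6 kcal/mol to +19.4 kcal/mol in four cases of five; this step lies inside that range. The class's rule gives a further step's reaction energy in free energy as its electronic reaction energy plus 18.1 kcal/mol, give or take 1.5 kcal/mol (how far that range reaches from its median); what the margin covers is the correction's spread, not the error of a reaction energy. Worked on this step, the rule by the count of molecules gives -44.7 kcal/mol; computed: -44.5 kcal/mol; 0.2 kcal/mol apart, inside the count's margin of 2.0 kcal/mol. With the class known, -62.8 kcal/mol plus 18.1 kcal/mol comes to -44.7 kcal/mol, which leaves 0.2 kcal/mol to the computed -44.5 kcal/mol, inside the class's margin of 1.5 kcal/mol; of the two rules neither lands nearer. B3LYP-D3(BJ)/def2-SVP puts this step's electronic reaction energy too low: on the same geometries ωB97M-V/def2-TZVP gives -59.7 kcal/mol.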